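I begin with what the forecaster had in front of it. It saw the drawn structures, the bonds that change, the level and the medium. It saw no number of the calculation: no energy, no length, no bond order. I read the same drawings now. Partner A is `CC[C:6](C)=[C:9]=O`, which bears C6 and C9, and partner B is `CCC[CH:7]=[O:8]`, which bears C7 and O8. C6 carries a methyl and an ethyl group. C7 carries a propyl chain. Two bonds form, C6-C7 and C9-O8. C6-C9 drops to a single bond, and C7-O8 drops to a single bond as well. The product is drawn with a four-membered ring.

Now the forecaster's line of thought. The forecaster pictured C6 as the nucleophilic end of partner A. It expected C6 to attack the electrophilic carbon C7. It reasoned that the methyl and ethyl groups would raise that nucleophilicity a little. The forecaster argued that the propyl chain would offer no activation. It assumed that neither partner would be polarized with no acid or base present, but that is true only of extra polarization by a catalyst, since each is already polarized by its own carbonyl group. It expected bond formation to stay costly, even from the complex of the two partners. The forecaster settled on one figure for that climb.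

On the geometry, it expected C6-C7 to be the leading bond, with C9-O8 trailing. C6-C7 should stand clearly beyond a finished single bond, the forecaster reasoned. It expected C9-O8 to be the longer of the two distances. It judged that one bond would be advanced and the other only begun. The forecaster concluded that the transition state would be central overall.

Now the calculation. I need a saddle point, and the structure found has a single imaginary frequency of 488i cm-1. The path runs in one stage. I take the forming bonds one at a time. The optimised structure has C6-C7 measuring 2.30 Å at the transition state. The forecast of 2.00 Å for C6-C7 was 0.30 Å too short. Now the other forming bond, with C9-O8 measuring 1.86 Å. The forecast of 2.40 Å for C9-O8 was 0.54 Å too long. For scale, I look across to the finished ring, which has C6-C7 measuring 1.56 Å at the product end of the path and C9-O8 measuring 1.36 Å.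

Distances are one measure. A second measure comes from the electrons. The bond orders are of Wiberg's kind, in the IAO basis and the charges are IAO charges, at B3LYP-D3(BJ)/def2-SVP. I read C6-C7 with a bond order of 0.29 at the transition state and C9-O8 with a bond order of 0.37. The two drawn double bonds stand beside them, with C6-C9 with a bond order of 1.35 and C7-O8 with a bond order of 1.37. I convert the forming bonds into progress. C6-C7 has covered 31% of the way to its product bond order, and C9-O8 has covered 35% of the way to its product bond order. On average the two forming bonds stand at 33% of their change in bond order. At the transition state, C9-O8 and C6-C7 are about equally far along. The blind forecast that C6-C7 would lead, with C9-O8 trailing, does not hold. Those figures settle the look of this saddle point. The blind forecast that the transition state would be central does not hold: this is an early transition state. I check the motion through the saddle point as well. Of the stretching of the two forming bonds in the imaginary mode, C9-O8 makes up 79%.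

Charge comes next, and I compare atoms along the path. The carbon end of partner A starts with -0.19 e on C6 at the reactant end of the path and moves to -0.12 e on C6 at the transition state. The oxygen starts with -0.38 e on O8 at the reactant end of the path and moves to -0.45 e on O8 at the transition state. Now the partners as wholes. Partner A has given up 0.06 e of charge at the transition state, and partner B has taken up 0.06 e of charge at the transition state. The orbitals belong here too. The gap from the HOMO of partner A to the LUMO of partner B at B3LYP-D3(BJ)/def2-SVP, 5.2 eV, is smaller than the gap from the HOMO of partner B to the LUMO of partner A at B3LYP-D3(BJ)/def2-SVP, 6.1 eV.

That leaves the energies. Unless something else is named, an energy here is a free energy (low modes after Grimme, 1 M) at ωB97M-V/def2-TZVP on geometries from B3LYP-D3(BJ)/def2-SVP in the gas phase, and a barrier is counted from the complex of the two partners. I begin with the price of reshaping each partner. The electronic distortion energy of partner B at B3LYP-D3(BJ)/def2-SVP in the gas phase, 8.8 kcal/mol, is smaller than that of partner A, 21.9 kcal/mol. Against that price stands an electronic interaction energy of -8.3 kcal/mol between the two distorted partners at the transition state at B3LYP-D3(BJ)/def2-SVP in the gas phase. Before the climb, I fix the end of the step, which has a reaction energy in free energy (low modes after Grimme, 1 M) between the minima at the two ends of the path at ωB97M-V/def2-TZVP//B3LYP-D3(BJ)/def2-SVP in the gas phase that comes to -24.8 kcal/mol. Now the heights of the saddle point. One is a barrier of 22.3 kcal/mol in electronic energy above the separated molecules at B3LYP-D3(BJ)/def2-SVP in the gas phase. The one I want is a barrier of 32.2 kcal/mol in free energy (low modes after Grimme, 1 M) above the complex of the two partners at ωB97M-V/def2-TZVP//B3LYP-D3(BJ)/def2-SVP in the gas phase. The blind forecast of 28.0 kcal/mol for the barrier in free energy (low modes after Grimme, 1 M) above the complex of the two partners at ωB97M-V/def2-TZVP//B3LYP-D3(BJ)/def2-SVP in the gas phase was 4.2 kcal/mol too low.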